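Take the drawn structures first, and read the groups off them with me. In `[N-:8]=[N+:6]=[O:7].C/[CH:5]=[CH:2]/CC#N>>C[C@H:5]1[N:8]=[N:6][O:7][C@@H:2]1CC#N` you have nitrous oxide and an alkene: C2 carries a methylene bearing the cyano group, and C5 carries a methyl group. Now the partner reaction: `[N-:8]=[N+:6]=[O:7].CC(C)(C)O/[CH:2]=[CH:5]/C>>CC(C)(C)O[C@@H:2]1[O:7][N:6]=[N:8][C@H:5]1C`. C5 still carries its methyl group, and C2 now carries the tert-butoxy group through its oxygen. What is changed, then? One group, and it sits directly on C2, an atom of the double bond. In both reactions O7-C2 and N8-C5 form, so a ring of five atoms closes.

What would you predict from these drawings alone? The forecaster reasoned that the terminal nitrogen of the dipole would be the electrophilic site. It thought that the barrier would depend mainly on the nucleophilicity of the alkene. The cyano group of the cyanomethyl member should act only inductively and leave the alkene essentially unactivated. The oxygen on C2 of the tert-butoxy member should place nucleophilic character on C5, the carbon that would attack the terminal nitrogen. The forecaster expected that oxygen to stabilise positive charge at C2 as well. Some of the gain should be given back where the alkoxy group partly gives up its conjugation with the alkene. The forecaster concluded that the tert-butoxy member would have the lower barrier, and it guessed the size of the gap as well.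

Here the level is ωB97M-V/def2-TZVP//B3LYP-D3(BJ)/def2-SVP in the gas phase, energies are told in electronic energy and a barrier is measured from the separated molecules, save where something else is named. The blind forecast that the tert-butoxy member would have the lower barrier holds: the barrier in electronic energy above the separated molecules at ωB97M-V/def2-TZVP//B3LYP-D3(BJ)/def2-SVP in the gas phase for the tert-butoxy member, 25.1 kcal/mol, is lower than that for the cyanomethyl member, 30.2 kcal/mol. Concerning the size of the gap, the blind forecast of 5.0 kcal/mol for the gap by which the tert-butoxy member would lie below the other, both barriers taken in electronic energy above the separated molecules at ωB97M-V/def2-TZVP//B3LYP-D3(BJ)/def2-SVP in the gas phase, came out 0.1 kcal/mol too small, which counts as a hit. From one member to the other, the barrier in electronic energy above the separated molecules at ωB97M-V/def2-TZVP//B3LYP-D3(BJ)/def2-SVP in the gas phase of the tert-butoxy member lies 5.1 kcal/mol below that of the cyanomethyl member.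

What do the two transition states look like? The bond orders are of Wiberg's kind, in the IAO basis and the charges are IAO charges, at B3LYP-D3(BJ)/def2-SVP. The group was changed on C2, and the bond to ask about there is O7-C2. In the optimised structures, O7-C2 at the transition state of the tert-butoxy member, 2.26 Å, is longer than that bond at the transition state of the cyanomethyl member, 2.08 Å. At the other end of the dipole stands N8-C5, the other new bond. Here the two members are about the same in the N8-C5 distance and the charge on N8, all at the transition state. Put the two bonds of one member side by side, and at the transition state of the tert-butoxy member, O7-C2 is less advanced than N8-C5. The transition state is early in both members.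

How does the step end? The reaction energy in electronic energy between the separate, relaxed molecules of the two sides at ωB97M-V/def2-TZVP//B3LYP-D3(BJ)/def2-SVP in the gas phase for the tert-butoxy member, -18.6 kcal/mol, is lower than that for the cyanomethyl member, -13.2 kcal/mol. You can set a second pair of barriers beside the first: the barrier in electronic energy above the separated molecules at B3LYP-D3(BJ)/def2-SVP in the gas phase for the tert-butoxy member, 18.8 kcal/mol, is lower than that for the cyanomethyl member, 24.8 kcal/mol.

Now the charges on the reacting atoms, beginning at the carbon that carries the changed group. The charge on C2 at the transition state of the tert-butoxy member, 0.12 e, is more positive than that at the transition state of the cyanomethyl member, -0.06 e. On the carbon with the methyl group, the charge on C5 at the transition state of the cyanomethyl member, -0.10 e, is more positive than that at the transition state of the tert-butoxy member, -0.14 e. And on the oxygen of the dipole, the charge on O7 at the transition state of the tert-butoxy member, -0.36 e, is more negative than that at the transition state of the cyanomethyl member, -0.29 e. Does the charge on O7 go along with the barrier here?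

In this pair the lower barrier in electronic energy above the separated molecules at ωB97M-V/def2-TZVP//B3LYP-D3(BJ)/def2-SVP in the gas phase goes with the more negative charge on O7 at the transition state.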